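The groups at the reacting atoms can be read straight off the drawing, `[N-:5]=[N+:9]=[O:1].CC(C)C[CH:8]=[CH2:2]>>CC(C)C[C@@H:8]1[N:5]=[N:9][O:1][CH2:2]1`: an isobutyl group sits on C8 of the alkene, and C2 is a bare methylene end with two hydrogens. The step drawn here, read from left to right, is a 1,3-dipolar cycloaddition of nitrous oxide to an alkene. The other partner on the left is a chain of three atoms, N5, N9 and O1, drawn with a formal plus charge on the middle atom N9, a formal minus charge on N5, and O1 uncharged at the far end. The alkene's two carbons, C2 and C8, are joined by a double bond. On the right the two molecules have become one, a five-membered ring running O1, C2, C8, N5, N9 and back to O1, with no formal charges left. The new bonds are O1-C2 and N5-C8. C2-C8 drops to a single bond, and O1-N9 drops to a single bond. With N5 on it, C8 bears four different groups and is drawn with a defined configuration. One set of geometries, optimised at B3LYP-D3(BJ)/def2-SVP, serves both levels; each reaction energy is taken between the separate, relaxed molecules of the two sides; the comparison is of electronic energies in the gas phase. This step's reaction energy is -10.4 kcal/mol at M06-2X/def2-TZVP and -12.0 kcal/mol at ωB97M-V/def2-TZVP, a shift of -1.6 kcal/mol. Among the 152 steps counted for this class, the median shift is -2.5 kcal/mol and eight of ten fall between -3.0 kcal/mol and -1.8 kcal/mol; this step is among those counted and lies over that span. For a further step in this class, take 2.5 kcal/mol off its reaction energy at M06-2X/def2-TZVP to estimate the one at ωB97M-V/def2-TZVP, allowing 0.7 kcal/mol, that span's farthest reach from its median; it is the shift's spread that the margin measures: how near either level comes to the true value is another matter. Applied to this step, the rule turns -10.4 kcal/mol into -12.9 kcal/mol (less 2.5 kcal/mol), against -12.0 kcal/mol at ωB97M-V/def2-TZVP; the two values lie 0.9 kcal/mol apart, outside the margin.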